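Question: for the step `COC(=O)[CH:7]=[N+:2]=[N-:6].CCS[CH:9]=[CH2:4]>>CCS[C@@H:9]1[C@H:7](C(=O)OC)[N:2]=[N:6][CH2:4]1`, how high is the barrier, how long are the two forming bonds at the transition state, and what is the character of that transition state?

The forecaster reasoned that C7 would be a nucleophilic carbon weakened by its ester group and that N6 would be the electrophilic end of the diazo unit. As drawn, from left to right, this step is a 1,3-dipolar cycloaddition of a diazo compound to an alkene. Partner A is `COC(=O)[CH:7]=[N+:2]=[N-:6]`, which bears N2, N6 and C7, and partner B is `[CH2:4]=[CH:9]SCC`, which bears C4 and C9. The drawing fixes the connections: C7 joins C9, the carbon that bears the sulfur, and N6 joins C4, the methylene end. C9-C4 drops to a single bond, and C7-N2 drops to a single bond. The product is a ring of five atoms with the ester group on C7, the ethylthio group on C9 and a double bond between N2 and N6.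

On partner B the forecaster reasoned that donation from a sulfur lone pair would push density toward C4 and that C9 would be ready to carry positive charge. It expected C4 to act as the nucleophile toward N6. It reasoned that N6-C4 would therefore be the more advanced forming bond and that C7-C9 would trail it at the longer distance. The forecaster judged both partners to be activated toward each other and reasoned from this to its figure for the barrier. The forecaster concluded that one long forming bond and pi systems still largely intact would make the transition state early.

The geometry comes next. The transition state is the s-trans one: the oxygen of the carbonyl group on C7 lies on the side of its bond to C7 away from the double bond C7-N2, and the reacting atoms form a ring of five atoms. The optimised structure has C7-C9 at 2.28 Å at the transition state. The forecast of 2.50 Å for C7-C9 was 0.22 Å too long. At the nitrogen end of the forming ring, the same structure has N6-C4 at 2.09 Å. The forecast of 2.15 Å for N6-C4 was 0.06 Å too long, which counts as a hit. Next come C7-C9 at 1.55 Å at the product end of the path and N6-C4 at 1.48 Å.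

How far have the bonds come? Here the charges are IAO charges and the bond orders are of Wiberg's kind, in the IAO basis, at B3LYP-D3(BJ)/def2-SVP. The bond order of C7-C9 at the transition state, 0.35, is smaller than that of N6-C4, 0.41. Among the bonds already present in the partners, the calculation has a bond order of 1.20 for C7-N2 at the transition state, a bond order of 1.50 for C9-C4 and a bond order of 2.26 for N2-N6. C7-C9 stands at 36% of its change in bond order, and N6-C4 stands at 41% of its change in bond order. On average the two forming bonds stand at 39% of their change in bond order. The path has a single stage. The blind forecast that the transition state would be early holds: this is an early transition state.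

Two electronic descriptions of the pair belong here as well. The partners carry a net charge of -0.01 e on partner A at the transition state and a net charge of 0.01 e on partner B at the transition state. Among the frontier orbitals, partner B has the HOMO of partner B at -5.8 eV at B3LYP-D3(BJ)/def2-SVP, and partner A has the LUMO of partner A at -2.0 eV at B3LYP-D3(BJ)/def2-SVP. The gap from the HOMO of partner A to the LUMO of partner B at B3LYP-D3(BJ)/def2-SVP, 6.9 eV, is larger than the gap from the HOMO of partner B to the LUMO of partner A at B3LYP-D3(BJ)/def2-SVP, 3.8 eV.

Now the energies, where the level is ωB97M-V/def2-TZVP//B3LYP-D3(BJ)/def2-SVP in the gas phase, the energies are given in electronic energy and a barrier is counted from the separated molecules, unless something else is named. The electronic distortion energy of partner A at B3LYP-D3(BJ)/def2-SVP in the gas phase, 26.0 kcal/mol, is larger than that of partner B, 10.2 kcal/mol. Against this cost stands an electronic interaction energy of -21.6 kcal/mol between the two distorted partners at the transition state at B3LYP-D3(BJ)/def2-SVP in the gas phase. The step as a whole comes with a -31.2 kcal/mol reaction energy in electronic energy between the separate, relaxed molecules of the two sides at ωB97M-V/def2-TZVP//B3LYP-D3(BJ)/def2-SVP in the gas phase. A first pass at the climb gives a barrier of 14.5 kcal/mol in electronic energy above the separated molecules at B3LYP-D3(BJ)/def2-SVP in the gas phase. The step has to clear a barrier of 20.1 kcal/mol in electronic energy above the separated molecules at ωB97M-V/def2-TZVP//B3LYP-D3(BJ)/def2-SVP in the gas phase. The blind forecast of 17.0 kcal/mol for the barrier in electronic energy above the separated molecules at ωB97M-V/def2-TZVP//B3LYP-D3(BJ)/def2-SVP in the gas phase was 3.1 kcal/mol too low.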